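Let us begin at the reactant end of the path, with the reaction as it is drawn: `FC(F)[CH2:3][OH:4].CC(C)[CH:2]=[O:8]>>FC(F)[CH:3]=[O:4].CC(C)[CH2:2][OH:8]`. The step drawn here, read from left to right, is an uncatalysed transfer of two hydrogens from an alcohol to a carbonyl group.

Now read the two partners with me. On the left you have the alcohol `FC(F)[CH2:3][OH:4]`: O4 carries H4, and C3 carries H3, O4 and a carbon with two fluorines. Its partner is the carbonyl compound `CC(C)[CH:2]=[O:8]`, where C2 is doubly bonded to O8 and carries an isopropyl group.

Next, compare left and right, atom by atom. H3 passes from C3 to C2, and H4 passes from O4 to O8. That gives you two bonds that form, H3-C2 and H4-O8, and two that break, H3-C3 and O4-H4. C3-O4 rises to a double bond, and C2-O8 drops to a single bond. So on the right you find `O=CC(F)F` and `CC(C)CO`.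

Two conventions, and then we walk the path. The charges are IAO charges and the bond orders are of Wiberg's kind, in the IAO basis. Energies are given in electronic energy at B3LYP-D3(BJ)/def2-SVP in the gas phase and a barrier is counted from the complex of the two partners, unless something else is named.

Now put your finger on H3 and H4, and read the four bonds that touch them. In the calculation, the point at 3% of the stretch of the path in which the bonds change has an electronic energy at B3LYP-D3(BJ)/def2-SVP in the gas phase of 11.8 kcal/mol above the complex of the two partners, with 1.88 Å for H3-C2 (bond order 0.05), 1.63 Å for H4-O8 (0.11), 1.10 Å for H3-C3 (0.88), 0.98 Å for O4-H4 (0.76).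

Where does the transition state lie? 48% of the stretch of the path in which the bonds change lies before the transition state. Judged by how far the bond changes have come at the transition state, 53% on average (under 40% early, over 60% late), the transition state is central; the per cent of the stretch says where it lies on the way, which is another measure.

How high is it, then? The climb comes out as a barrier of 32.5 kcal/mol above the complex of the two partners, in electronic energy at B3LYP-D3(BJ)/def2-SVP in the gas phase. Next to it stands a barrier of 37.7 kcal/mol above the complex of the two partners, in electronic energy at ωB97M-V/def2-TZVP//B3LYP-D3(BJ)/def2-SVP in the gas phase.

Now take the two new bonds, H3-C2 and H4-O8: do they change together or one after the other? Along the path H4-O8 and H3-C2 change together.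

And what about the pair of bonds at each hydrogen: how far along is each bond of a pair at the transition state? At the transition state, H4-O8 and O4-H4 are about equally far along, and H3-C3 and H3-C2 are about equally far along at the transition state.

Turn once more to H3 and H4 and their four bonds, this time with C2 and O8 in view. Along the computed path, the point at 94% of the stretch of the path in which the bonds change has an electronic energy at B3LYP-D3(BJ)/def2-SVP in the gas phase of 18.9 kcal/mol above the complex of the two partners, with 1.12 Å for H3-C2 (bond order 0.86), 0.98 Å for H4-O8 (0.78), 1.86 Å for H3-C3 (0.07), 1.70 Å for O4-H4 (0.09). From the point at 94% of that stretch the energy has 10.8 kcal/mol yet to fall to the minimum at the product end of the path. The calculation gives an 8.1 kcal/mol reaction energy between the minima at the two ends of the path, in electronic energy at B3LYP-D3(BJ)/def2-SVP in the gas phase.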